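Which groups sit on or next to the reacting atoms in `Fc1cccc([C@@H:7]2[CH2:1][C@@H:2]3[CH:3]=[CH:5][C@H:9]2[CH:11]=[CH:6]3)c1>>Fc1cccc([CH:7]=[CH2:1])c1.[cH:2]1[cH:3][cH:5][cH:9][cH:11][cH:6]1`?

The step drawn here, read from left to right, is a retro-Diels-Alder loss of an alkene from a bicyclooctadiene to an arene.

C7 bears one hydrogen and a phenyl ring, and that ring carries a fluorine meta to C7. C1, its neighbour, is a methylene group with two hydrogens. C2 and C9 are the bridgeheads, each with one hydrogen. C3, C5, C6 and C11 are alkene carbons with one hydrogen each. No other substituent stands on any of these atoms.

How are these atoms linked? Three bridges of two carbons each join C2 and C9. In one bridge, C3 and C5 share a double bond. In the second, C6 and C11 share a double bond. In the third, C1 and C7 share a single bond, and this saturated bridge alone carries a substituent. C2 is bonded to C1, C3 and C6, while C9 is bonded to C5, C7 and C11. Any two bridges, with the bridgeheads, make a six-membered ring.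

Which bonds break? C2-C1 breaks and C9-C7 breaks, and these two bonds tie the saturated bridge to the bridgeheads. No new connection between atoms appears.

What is new in the products? The saturated bridge becomes the styrene `[CH2:1]=[CH:7]c1cccc(F)c1`: C7-C1 rises to a double bond, with two hydrogens on C1 and one hydrogen and the fluorinated ring on C7. The other six carbons make up `[cH:2]1[cH:3][cH:5][cH:9][cH:11][cH:6]1`, benzene, each bearing one hydrogen. In this ring C2-C3, C2-C6, C5-C9 and C9-C11 gain double-bond character, and C3-C5 and C11-C6, double in the reactant, are ring bonds of the arene.

B3LYP-D3(BJ)/def2-SVP, gas phase, for energies, geometries and harmonic frequencies alike; in this class one molecule passes through the saddle point, and both barriers count from the reactant at its lowest located minimum.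

Zero-point energy is what a molecule's vibrations keep at absolute zero; a barrier takes in its change from starting point to saddle point.

The barrier goes from 23.6 kcal/mol in electronic energy to 21.1 kcal/mol with zero-point energy: by -2.5 kcal/mol.

Four in five of 113 counted reactions of the class show a correction from -3.0 kcal/mol to -2.5 kcal/mol, median -2.7 kcal/mol.

Among these reactions a correction of -2.7 kcal/mol brought the electronic barrier to the one with zero-point energy, within a margin of 0.3 kcal/mol, in at least four cases in five.

For this reaction the median correction gives 20.9 kcal/mol, the computed barrier 21.1 kcal/mol: a gap of 0.2 kcal/mol, inside the margin. This step's electronic barrier is better taken from ωB97M-V/def2-TZVP, which on the same geometries gives 31.8 kcal/mol.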